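I start with the drawing: `COC(=O)[C:9](/[CH:3]=[CH:1]/COC[CH:7]=[CH2:4])=[CH2:8]>>COC(=O)[C:9]1=[CH:3][C@@H:1]2COC[C@@H:7]2[CH2:4][CH2:8]1`. C9 carries the methyl ester group and is double-bonded to C8, a methylene end. C3 sits next to C9 and is double-bonded to C1. C1 bears a chain of methylene, ether oxygen and methylene, and that chain ends on C7. C7 is double-bonded to C4, the other methylene end. Two bonds form: C1-C7 and C8-C4. C3-C9 rises to a double bond. C1-C3 drops to a single bond. C9-C8 drops to a single bond. C7-C4 drops to a single bond. The product as drawn has a six-membered ring and a five-membered ring that holds the ether oxygen.

As drawn, from left to right, this step is an intramolecular Diels-Alder reaction.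

The optimised saddle point has a cis ring fusion at C1-C7. Now I ask two things. How high is that saddle point? What happens to the number as I move from one kind of energy to the next? I fix my frame now. Here the level is ωB97M-V/def2-TZVP//B3LYP-D3(BJ)/def2-SVP in the gas phase, energies are told in electronic energy and a barrier is measured from the reactant at its lowest located minimum, save where something else is named.

I take the bare electronic energy as my starting point, and the calculation gives a barrier of 21.0 kcal/mol in electronic energy above the reactant at its lowest located minimum at ωB97M-V/def2-TZVP//B3LYP-D3(BJ)/def2-SVP in the gas phase. Zero-point energy is my next stop, with a barrier of 21.8 kcal/mol in electronic energy with zero-point energy above the reactant at its lowest located minimum at ωB97M-V/def2-TZVP//B3LYP-D3(BJ)/def2-SVP in the gas phase. Enthalpy comes after that, and I write down a barrier of 20.6 kcal/mol in enthalpy above the reactant at its lowest located minimum at ωB97M-V/def2-TZVP//B3LYP-D3(BJ)/def2-SVP in the gas phase. Now I move to free energy, and I keep every mode harmonic for the moment. That gives me a barrier of 24.9 kcal/mol in free energy (harmonic, 1 atm) above the reactant at its lowest located minimum at ωB97M-V/def2-TZVP//B3LYP-D3(BJ)/def2-SVP in the gas phase. Next I turn to the low modes. Their treatment leaves me with a barrier of 23.8 kcal/mol in free energy (low modes after Grimme, 1 atm) above the reactant at its lowest located minimum at ωB97M-V/def2-TZVP//B3LYP-D3(BJ)/def2-SVP in the gas phase.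

Last comes the standard state. For a dissolved species, the standard state is the reference concentration at which its free energy is quoted. I switch to that reference with harmonic modes and reach a barrier of 24.9 kcal/mol in free energy (harmonic, 1 M) above the reactant at its lowest located minimum at ωB97M-V/def2-TZVP//B3LYP-D3(BJ)/def2-SVP in the gas phase. With the low modes treated as before, I reach a barrier of 23.8 kcal/mol in free energy (low modes after Grimme, 1 M) above the reactant at its lowest located minimum at ωB97M-V/def2-TZVP//B3LYP-D3(BJ)/def2-SVP in the gas phase.

Where does the step lead? The path ends on a -45.4 kcal/mol reaction energy in electronic energy between the minima at the two ends of the path at ωB97M-V/def2-TZVP//B3LYP-D3(BJ)/def2-SVP in the gas phase. I also note a -43.0 kcal/mol reaction energy in electronic energy between the minima at the two ends of the path at B3LYP-D3(BJ)/def2-SVP in the gas phase.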